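The bonds to make in `c1ccc([C:9]#[N+:5][S-:2])cc1.CO/[CH:4]=[CH:3]/C>>CO[C@H:4]1[C:9](c2ccccc2)=[N:5][S:2][C@@H:3]1C` are C9-C4 and S2-C3, and none has to break outright. On the left, C9 carries the phenyl ring and is triply bonded to N5, which bears the formal positive charge, while S2, the end atom of that chain, bears the formal negative one. On the right, C9-N5 is drawn double. In the other molecule, C4 carries the methoxy group and C3 carries the methyl group, and C4-C3 drops to a single bond. If we walk round the new ring we pass C9, N5, S2, C3 and C4, so the product is a five-membered ring holding both sulfur and nitrogen.

The step drawn here, read from left to right, is a 1,3-dipolar cycloaddition of a nitrile sulfide to an alkene.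

So we have two questions for the board. How high is the barrier to this step? And how far does that number differ from one level of theory to the next? The saddle point and the minima on both sides are optimised at B3LYP-D3(BJ)/def2-SVP, and each other level is a single point on those geometries. The setting, unless another is named: electronic energy, B3LYP-D3(BJ)/def2-SVP, the gas phase, with a barrier measured from the separated molecules.

We take the shifts before the barriers themselves. We start with the dispersion term and leave the basis set as it is. At B3LYP-D3(BJ)/def2-SVP, in electronic energy, the D3(BJ) dispersion term lowers the barrier, counted from the separated molecules, by 10.4 kcal/mol. Now we keep the dispersion term and swap the basis set, which brings us to B3LYP-D3(BJ)/6-31G(d). Set against B3LYP-D3(BJ)/def2-SVP, B3LYP-D3(BJ)/6-31G(d)//B3LYP-D3(BJ)/def2-SVP moves the barrier, counted from the separated molecules, by 0.4 kcal/mol: the two values count as about the same; both barriers are in electronic energy in the gas phase. Then we change both the functional and the basis set, and that gives PBE0-D3(BJ)/def2-TZVP. Set against B3LYP-D3(BJ)/def2-SVP, PBE0-D3(BJ)/def2-TZVP//B3LYP-D3(BJ)/def2-SVP raises the barrier, counted from the separated molecules, by 2.4 kcal/mol; both barriers are in electronic energy in the gas phase.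

With the shifts on the board, we write the barriers beside them, in the same order of levels, with the geometry's own level at the head of the row. With the saddle point and the minima on both sides kept as optimised at B3LYP-D3(BJ)/def2-SVP, the barrier in electronic energy above the separated molecules in the gas phase comes to 7.9 kcal/mol at B3LYP-D3(BJ)/def2-SVP, 18.3 kcal/mol at B3LYP/def2-SVP, 8.3 kcal/mol at B3LYP-D3(BJ)/6-31G(d) and 10.3 kcal/mol at PBE0-D3(BJ)/def2-TZVP.

Now we start another row, for the five-membered ring against the two starting molecules, and we keep the same order. The row opens with a reaction energy of -40.4 kcal/mol at B3LYP-D3(BJ)/def2-SVP in the gas phase, in electronic energy, between the separate, relaxed molecules of the two sides. Beside it stands a reaction energy of -29.5 kcal/mol at B3LYP/def2-SVP//B3LYP-D3(BJ)/def2-SVP in the gas phase, in electronic energy, between the separate, relaxed molecules of the two sides. Then comes a reaction energy of -41.2 kcal/mol at B3LYP-D3(BJ)/6-31G(d)//B3LYP-D3(BJ)/def2-SVP in the gas phase, in electronic energy, between the separate, relaxed molecules of the two sides. The row closes on a reaction energy of -46.7 kcal/mol at PBE0-D3(BJ)/def2-TZVP//B3LYP-D3(BJ)/def2-SVP in the gas phase, in electronic energy, between the separate, relaxed molecules of the two sides.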